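`O=c1o[cH:8][cH:3][cH:9][cH:7]1.[CH:5]#[CH:6]>>O=C1O[C@H:8]2[CH:3]=[CH:9][C@@H:7]1[CH:5]=[CH:6]2`

`O=c1o[cH:8][cH:3][cH:9][cH:7]1.C1CC1[C:6]#[CH:5]>>O=C1O[C@@H:8]2[CH:3]=[CH:9][C@H:7]1[CH:5]=[C:6]2C1CC1`

The two reactions drawn here belong to one class: read from left to right, each is a Diels-Alder reaction of a 2-pyrone with an alkyne.

Both reactions start from the same pyrone, a six-membered ring of one oxygen and five carbons. The ring oxygen is bonded to the carbonyl carbon and to C8; from C8 the ring runs through C3 and C9 to C7, which closes it at the carbonyl carbon. The diene spans C8, C3, C9 and C7, with its ends at C7 and C8. In the hydrogen member the partner is ethyne, with one hydrogen on each of C5 and C6. In the cyclopropyl member C5 carries its hydrogen, and a cyclopropyl group replaces the hydrogen on C6. That group is the one change, and it sits directly on an atom that gains a bond. In both members two bonds form, C7-C5 and C8-C6, and no bond breaks as drawn. C3-C8 drops to a single bond, C7-C9 drops to a single bond, and C9-C3 rises to a double bond. C5-C6 is triple in the alkyne and double in the product. Each product is a bridged bicyclic lactone with bridgeheads C7 and C8, linked by three bridges: C3 and C9, C5 and C6, and the lactone's carbonyl carbon and oxygen.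

Either member's barrier starts from the separated molecules; at 1.0 kcal/mol or less a gap counts as too close to call; no structure is optimised anew for either level: the geometries are those of B3LYP-D3(BJ)/def2-SVP; every barrier below is an electronic energy in the gas phase. At M06-2X/def2-TZVP the calculation gives 23.0 kcal/mol for the hydrogen member and 24.1 kcal/mol for the cyclopropyl member: the hydrogen member has the lower one, by 1.1 kcal/mol. The hydrogen member comes to a barrier of 23.3 kcal/mol at ωB97M-V/def2-TZVP, the cyclopropyl member to one of 23.8 kcal/mol: 0.5 kcal/mol apart, and so too close to call. The barriers move by +0.3 kcal/mol for the hydrogen member and by -0.3 kcal/mol for the cyclopropyl member between M06-2X/def2-TZVP and ωB97M-V/def2-TZVP; the gap between the two, counted as the cyclopropyl member's barrier less the hydrogen member's, changes from +1.1 kcal/mol to +0.5 kcal/mol, by 0.6 kcal/mol. Across 533 counted pairs of 315 reactions in this class, the median size of a barrier's move is 0.5 kcal/mol, that of a gap's move 0.3 kcal/mol; 0.6 kcal/mol or less holds for eight of ten gaps; of the 319 pairs whose gap is called at M06-2X/def2-TZVP, the order is kept at ωB97M-V/def2-TZVP by 273, turned round by none and too close to call for 46; the count holds this pair too. Turning to a further pair of the class, carry the gap over from M06-2X/def2-TZVP to ωB97M-V/def2-TZVP unchanged and allow 0.6 kcal/mol, which covers eight cases of ten; a barrier by itself moves by 0.5 kcal/mol in the median, more than a gap (0.3 kcal/mol) but less than twice as far; the 0.6 kcal/mol comes from the spread of the gaps' moves and holds nothing of the error of either level. Here the gap moves by 0.6 kcal/mol and so lies within the 0.6 kcal/mol that eight of ten keep; the hydrogen member has the lower barrier at M06-2X/def2-TZVP; at ωB97M-V/def2-TZVP the two are too close to call.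

How often such an estimate holds was counted on some computed cases of the class; for further cases it may hold less often.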